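Let me start with what is drawn. I take the difluoromethyl member as my example: `Br[C:4]([CH:7]=[CH2:5])=[CH2:1].FC(F)[CH:9]=[O:3]>>FC(F)[C@@H:9]1[CH2:1][C:4](Br)=[CH:7][CH2:5][O:3]1`. The diene is `[CH2:5]=[CH:7][C:4](=[CH2:1])Br`, and it is the same in all four members. Bromine sits on C4, an inner carbon of the diene. C1 is the methylene end beside it. C5 is the other methylene end, joined to C4 through C7. Neither end carries a group. The partner is an aldehyde, with C9 double-bonded to O3. C9 bears one hydrogen and the group that varies.

Now the bonds. Two bonds form: C1-C9 and C5-O3. So the carbon of the aldehyde goes to the end beside the bromine, and the oxygen goes to the other end. C9-O3 drops to a single bond. C1-C4 drops to a single bond, and C7-C5 does too. C4-C7 rises to a double bond. The product ring has six atoms: C1, C4, C7, C5, O3 and C9. Bromine stays on C4. In my example the product is `FC(F)[C@@H]1CC(Br)=CCO1`.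

What differs? Only the group on C9, and C9 is itself a reacting atom. I write out the four partners: `[O:3]=[CH:9]C(F)F`, `CC(=O)OC[CH:9]=[O:3]`, `COC([CH:9]=[O:3])OC` and `[O:3]=[CH:9]c1ncco1`. In the difluoromethyl member, the atom on C9 is a carbon with two fluorines and one hydrogen. In the dimethoxymethyl member, it is a carbon with two methoxy oxygens and one hydrogen. In the acetoxymethyl member, it is a methylene carbon with one oxygen, and that oxygen carries an acetyl group. In the oxazol-2-yl member, it is a carbon of a five-membered ring, set between the ring oxygen and the ring nitrogen.

I sort them now. Three members put a saturated carbon on C9, and one puts a ring carbon there. Two of the saturated carbons bear two heteroatoms each, and the third bears a single oxygen.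

What would one expect from these drawings? The forecaster reasoned that the barrier would fall as the group on C9 pulled electron density harder. The forecaster expected that the difluoromethyl member would have the lowest barrier, with two fluorines on the neighbouring carbon and no conjugation to lose. The forecaster judged that the oxazol-2-yl member would come second. It reasoned that the ring would withdraw through its nitrogen, but that conjugation with the carbonyl would be partly lost on the way up. The forecaster expected that the acetoxymethyl member would come third, pulling through one oxygen a carbon away. The forecaster expected that the dimethoxymethyl member would come last, with lone-pair donation tempering its pull (a mistaken premise, since a saturated carbon keeps the methoxy lone pairs out of conjugation with the carbonyl) and with the largest group of the four in the way.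

Time to commit to energies. Unless something else is named, barriers are counted from the separated molecules and given in electronic energy, in the gas phase, at ωB97M-V/def2-TZVP//B3LYP-D3(BJ)/def2-SVP.

The blind forecast that the barriers would rise in the order the difluoromethyl member, the oxazol-2-yl member, the acetoxymethyl member and the dimethoxymethyl member does not hold: in rising order of the barrier in electronic energy above the separated molecules at ωB97M-V/def2-TZVP//B3LYP-D3(BJ)/def2-SVP in the gas phase: the difluoromethyl member, 19.0 kcal/mol; the dimethoxymethyl member, 20.6 kcal/mol; the oxazol-2-yl member, 21.7 kcal/mol; the acetoxymethyl member, 22.9 kcal/mol.

The spread across the series comes to a range of 3.9 kcal/mol between the lowest and the highest value of the barrier in electronic energy above the separated molecules at ωB97M-V/def2-TZVP//B3LYP-D3(BJ)/def2-SVP in the gas phase in the series. Beside it I set a range of 4.1 kcal/mol between the lowest and the highest value of the barrier in electronic energy above the separated molecules at B3LYP-D3(BJ)/def2-SVP in the gas phase in the series.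

Now the reaction energies. In rising order of the reaction energy in electronic energy between the separate, relaxed molecules of the two sides at ωB97M-V/def2-TZVP//B3LYP-D3(BJ)/def2-SVP in the gas phase: the difluoromethyl member, -34.7 kcal/mol; the dimethoxymethyl member, -32.7 kcal/mol; the acetoxymethyl member, -29.3 kcal/mol, and the oxazol-2-yl member, -29.2 kcal/mol, about the same.

Does the reaction energy go along with the barrier here?

Among the four members, in every pair that differs in both, the lower barrier in electronic energy above the separated molecules at ωB97M-V/def2-TZVP//B3LYP-D3(BJ)/def2-SVP in the gas phase goes with the lower reaction energy between the separate, relaxed molecules of the two sides; in one further pair the barrier differs though the reaction energy does not.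

Next I look at the two forming bonds at the saddle point. In rising order of the length of C1-C9 at the transition state: the difluoromethyl member, 2.02 Å, and the dimethoxymethyl member, 2.03 Å, and the acetoxymethyl member, 2.04 Å, about the same; the oxazol-2-yl member, 2.08 Å.

Then the carbon-oxygen bond. The optimised structures have C5-O3 measuring 2.11 Å at the transition state of the difluoromethyl member and C5-O3 measuring 2.05 Å at the transition state of the acetoxymethyl member. For the other two members I find C5-O3 measuring 2.08 Å at the transition state of the dimethoxymethyl member and C5-O3 measuring 1.98 Å at the transition state of the oxazol-2-yl member.

And the C5-O3 distance at the transition state, does it go with the barrier?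

Among the four members, in three of the four pairs that differ in both, the lower barrier in electronic energy above the separated molecules at ωB97M-V/def2-TZVP//B3LYP-D3(BJ)/def2-SVP in the gas phase goes with the longer C5-O3 distance at the transition state, in the other one with the shorter; in two further pairs the barrier differs though that distance does not.

I turn to bond orders now. Bond orders are Wiberg bond orders in the IAO basis, at B3LYP-D3(BJ)/def2-SVP.

The two forming bonds have made 39% of their change in bond order on average at the transition state of the difluoromethyl member, and the two forming bonds have made 40% of their change in bond order on average at the transition state of the dimethoxymethyl member. The two forming bonds have made 41% of their change in bond order on average at the transition state of the acetoxymethyl member, and the two forming bonds have made 42% of their change in bond order on average at the transition state of the oxazol-2-yl member.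

How evenly do the two bonds change? The calculation assigns a synchronicity of 0.79 at the transition state of the difluoromethyl member and a synchronicity of 0.82 at the transition state of the dimethoxymethyl member. Beside these stand a synchronicity of 0.85 at the transition state of the acetoxymethyl member and a synchronicity of 0.93 at the transition state of the oxazol-2-yl member.

Where on the path do the saddle points sit? The transition state of the acetoxymethyl member is central; the transition state of the dimethoxymethyl member is central; the transition state of the oxazol-2-yl member is central.

That leaves my example. The transition state of the difluoromethyl member is early. One check remains, on its two new bonds. At the transition state of the difluoromethyl member, C5-O3 is less advanced than C1-C9.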